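`[N-:5]=[N+:7]=[O:4].C[C:8]#[C:9]c1ccc(Cl)cc1`

As drawn, the alkyne carries a methyl group on C8 and a para-chlorophenyl ring on C9, and the dipole has N7 at its centre with O4 and N5 as its two ends. The step joins them as `[N-:5]=[N+:7]=[O:4].C[C:8]#[C:9]c1ccc(Cl)cc1>>C[c:8]1[n:5][n:7][o:4][c:9]1-c1ccc(Cl)cc1`. The step drawn here, read from left to right, is a 1,3-dipolar cycloaddition of nitrous oxide to an alkyne. Two bonds form, O4-C9 and N5-C8. The product holds a five-membered ring that carries the methyl group and the aryl ring on neighbouring carbons.

What should the structures lead one to estimate for the climb? The forecaster judged this dipole an exceptionally reluctant partner. It reasoned that bending the linear dipole would cost distortion energy before any bonding repaid it. It reasoned that orbital overlap with an ordinary alkyne would be poor. It expected neither the methyl group nor the chlorinated aryl ring to activate the alkyne strongly toward this dipole. For the reaction energy, the forecaster reasoned that two new bonds and some delocalization in the ring would make the step downhill. It expected the weak nitrogen-oxygen bond and the lost cumulene stabilization to keep the energy released in check.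

To set numbers against this, unless the sentence names something else, read every energy as electronic energy at ωB97M-V/def2-TZVP on geometries from B3LYP-D3(BJ)/def2-SVP in the gas phase and every barrier as measured from the separated molecules. The calculation finds a 30.1 kcal/mol barrier above the separated molecules, in electronic energy at ωB97M-V/def2-TZVP//B3LYP-D3(BJ)/def2-SVP in the gas phase. The blind forecast of 33.0 kcal/mol for the barrier in electronic energy above the separated molecules at ωB97M-V/def2-TZVP//B3LYP-D3(BJ)/def2-SVP in the gas phase lies 2.9 kcal/mol over the calculated value.

The same saddle point can be quoted in other kinds of energy. One move along that ladder gives a 30.8 kcal/mol barrier above the separated molecules, in electronic energy with zero-point energy at ωB97M-V/def2-TZVP//B3LYP-D3(BJ)/def2-SVP in the gas phase. The next rung gives a 30.1 kcal/mol barrier above the separated molecules, in enthalpy at ωB97M-V/def2-TZVP//B3LYP-D3(BJ)/def2-SVP in the gas phase. The rung after that gives a 42.2 kcal/mol barrier above the separated molecules, in free energy (harmonic, 1 atm) at ωB97M-V/def2-TZVP//B3LYP-D3(BJ)/def2-SVP in the gas phase. The barrier, counted from the separated molecules, rises by 12.1 kcal/mol when free energy (harmonic, 1 atm) takes the place of electronic energy at B3LYP-D3(BJ)/def2-SVP in the gas phase. Another treatment of the vibrations gives a 42.1 kcal/mol barrier above the separated molecules, in free energy (low modes after Grimme, 1 atm) at ωB97M-V/def2-TZVP//B3LYP-D3(BJ)/def2-SVP in the gas phase.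

The standard state of a free energy is the reference concentration, or for a gas the reference pressure, at which each species is taken to be present. Changing it gives a 40.3 kcal/mol barrier above the separated molecules, in free energy (harmonic, 1 M) at ωB97M-V/def2-TZVP//B3LYP-D3(BJ)/def2-SVP in the gas phase, and the same change on the other treatment gives a 40.3 kcal/mol barrier above the separated molecules, in free energy (low modes after Grimme, 1 M) at ωB97M-V/def2-TZVP//B3LYP-D3(BJ)/def2-SVP in the gas phase. The barrier, counted from the separated molecules, rises by 10.2 kcal/mol when free energy (harmonic, 1 M) takes the place of electronic energy at B3LYP-D3(BJ)/def2-SVP in the gas phase.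

The geometries can also stay fixed while the level changes: on the geometries optimised at B3LYP-D3(BJ)/def2-SVP, the saddle point's and those of the minima on both sides, the barrier in electronic energy above the separated molecules in the gas phase comes to 24.6 kcal/mol at B3LYP-D3(BJ)/def2-SVP, 22.9 kcal/mol at B3LYP-D3(BJ)/6-31G(d), 27.8 kcal/mol at B3LYP-D3(BJ)/def2-TZVP, 27.9 kcal/mol at PBE0-D3(BJ)/def2-TZVP and 30.1 kcal/mol at ωB97M-V/def2-TZVP. Each level can then be set against the one used for the geometry. With B3LYP-D3(BJ)/def2-SVP as the reference, B3LYP-D3(BJ)/6-31G(d)//B3LYP-D3(BJ)/def2-SVP gives a barrier, counted from the separated molecules, that is 1.7 kcal/mol lower, in electronic energy in the gas phase. With B3LYP-D3(BJ)/def2-SVP as the reference, B3LYP-D3(BJ)/def2-TZVP//B3LYP-D3(BJ)/def2-SVP gives a barrier, counted from the separated molecules, that is 3.2 kcal/mol higher, in electronic energy in the gas phase. With B3LYP-D3(BJ)/def2-SVP as the reference, PBE0-D3(BJ)/def2-TZVP//B3LYP-D3(BJ)/def2-SVP gives a barrier, counted from the separated molecules, that is 3.3 kcal/mol higher, in electronic energy in the gas phase.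

The path leads on to the product. The geometry's own level gives a reaction energy of -39.4 kcal/mol between the minima at the two ends of the path, in electronic energy at B3LYP-D3(BJ)/def2-SVP in the gas phase. The reference level gives a reaction energy of -41.6 kcal/mol between the minima at the two ends of the path, in electronic energy at ωB97M-V/def2-TZVP//B3LYP-D3(BJ)/def2-SVP in the gas phase. Last stands a reaction energy of -44.4 kcal/mol between the separate, relaxed molecules of the two sides, in electronic energy at ωB97M-V/def2-TZVP//B3LYP-D3(BJ)/def2-SVP in the gas phase. The blind forecast of -22.0 kcal/mol for the reaction energy in electronic energy between the separate, relaxed molecules of the two sides at ωB97M-V/def2-TZVP//B3LYP-D3(BJ)/def2-SVP in the gas phase lies 22.4 kcal/mol over the calculated value.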